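In `C[C@H:1]1[N:2]=[N:9][CH2:5][CH:6]=[C:7]1F>>C/[CH:1]=[C:7](/F)[CH:6]=[CH2:5].[N:2]#[N:9]` the bonds to be broken are C1-N2 and C5-N9, and no pair of atoms that stands apart in the reactant has to be joined. The reactant is a six-membered ring of C1, N2, N9, C5, C6 and C7, with one double bond at N2-N9 between the two nitrogens and another at C6-C7. C1, the stereogenic carbon beside N2, bears a methyl group and one hydrogen. C7, its ring neighbour, bears a fluorine atom, C6 bears one hydrogen, and C5, beside N9, is a methylene carbon. The two nitrogens leave as dinitrogen, in which N2-N9 rises to a triple bond. The four ring carbons that stay behind form an open-chain diene: C1-C7 and C6-C5 each rise to a double bond, C7-C6 drops to a single bond, and the stereocentre at C1 gives way to a stereogenic double bond.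

42 reactions that we have computed ourselves make up a card (the numbers of one class's reactions, counted together) of this reaction's class: each is, as drawn, a retro-Diels-Alder loss of dinitrogen from a 3,6-dihydropyridazine to a diene; they all start from a 3,6-dihydropyridazine with groups beside nitrogen and on the double bond; of each the card counts the path that forms the new stereogenic double bond in the (E) form. A barrier counts from the minimum at the reactant end of the path; all energies are electronic, at ωB97M-V/def2-TZVP//B3LYP-D3(BJ)/def2-SVP in the gas phase. On the card the middle eight tenths of the barriers run from 9.9 kcal/mol to 16.7 kcal/mol, around a median of 12.5 kcal/mol. For a member left out, the estimate by the others' median lies 2.3 kcal/mol from its calculated barrier on the mean; it comes within two kcal/mol for 45% of the members. For this reaction the estimate, the median of the other members, is 12.3 kcal/mol. This reaction's barrier from the calculation itself is 15.9 kcal/mol. The range of eight in ten of the card's barriers has this one inside it. At 3.6 kcal/mol too low, the estimate's miss is larger than the card's mean error of 2.3 kcal/mol. The card tells the two breaking bonds by their length: in each of its reactions the shorter one and the longer one; at the saddle point, the shorter breaking bond (C5-N9 here) measures 1.66 Å to 1.85 Å in eight of ten of the card's reactions, 1.76 Å by the card's estimate and 1.81 Å in the calculation; the longer breaking bond (C1-N2 here) measures 1.85 Å to 1.96 Å in eight of ten of the card's reactions, 1.89 Å by the card's estimate and 1.89 Å in the calculation.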